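Start with what you can see in the drawing. One molecule is `C/[N:7]=[N+:6](\C)[N-:8]c1ccccc1F`, a chain of three nitrogens. N6 stands in the middle, bears a methyl group and carries the formal plus charge. N7 at one end bears a methyl group too and has a double bond to N6. N8 at the other end bears the fluorophenyl ring and carries the formal minus charge. The other molecule is `C[C:5]#[CH:1]`. Its triple bond joins C5, which bears a methyl group, to C1, which bears a hydrogen.

What can these two do? Each end of the nitrogen chain can bond to one alkyne carbon, and a ring closes. The fork lies in which end meets which carbon. Path 1 runs `C/[N:7]=[N+:6](\C)[N-:8]c1ccccc1F.C[C:5]#[CH:1]>>C[N:7]1[N:6](C)[N:8](c2ccccc2F)[C:5](C)=[CH:1]1`: N7-C1 and N8-C5 form. Path 2 runs `C/[N:7]=[N+:6](\C)[N-:8]c1ccccc1F.C[C:5]#[CH:1]>>C[N:7]1[N:6](C)[N:8](c2ccccc2F)[CH:1]=[C:5]1C`: N7-C5 and N8-C1 form. On both paths the triple bond C1-C5 becomes a double bond in the ring, and the double bond N7-N6 drops to a single bond. In the product of path 1, N8 with its aryl ring sits next to the methyl-bearing C5. In the product of path 2, N8 sits next to C1.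

What might you expect from these structures alone? The forecaster reasoned that N8 would be the nucleophilic end of the chain and N7 the electrophilic end. It reasoned that the methyl group would enrich C5 in electrons and leave C1 the better acceptor, which is probably mistaken, as a methyl group on an alkyne usually enriches the far carbon, here C1. The forecaster argued that matching these ends, as it saw them, would pair N8 with C1 and N7 with C5. It also expected the aryl ring and the alkyne methyl group to be forced close together on path 1. Path 2 would bring the methyl groups on N7 and C5 near each other, and the forecaster judged that contact to be milder. The forecaster expected that path 2 would have the lower barrier.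

Now the barriers. Energies are given in electronic energy at ωB97M-V/def2-TZVP//B3LYP-D3(BJ)/def2-SVP in the gas phase, unless something else is named, and a barrier is counted from the separated molecules. The blind forecast that path 2 would have the lower barrier does not hold: the barrier in electronic energy above the separated molecules at ωB97M-V/def2-TZVP//B3LYP-D3(BJ)/def2-SVP in the gas phase on path 2, 16.5 kcal/mol, and that on path 1, 17.0 kcal/mol, are about the same.

How wide is the gap? The barrier in electronic energy above the separated molecules at ωB97M-V/def2-TZVP//B3LYP-D3(BJ)/def2-SVP in the gas phase of path 1 and that of path 2 lie 0.5 kcal/mol apart, which counts as about the same. Path 2 and path 1 lie too close to name a winner.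

Now follow each path to its transition state, where the reacting atoms form a ring of five atoms. Bond orders are Wiberg bond orders in the IAO basis, at B3LYP-D3(BJ)/def2-SVP. With that yardstick you can ask how far each new bond has come.

Take path 1. N7-C1 has covered 38% of the way to its product bond order at the transition state of path 1, and N8-C5 has covered 27% of the way to its product bond order.

Turn to path 2. N7-C5 has covered 33% of the way to its product bond order at the transition state of path 2, and N8-C1 has covered 32% of the way to its product bond order. N7-C5 and N8-C1 are about equally far along at the transition state of path 2.

What about the averages? The mean share of their change in bond order that the two forming bonds have made at the transition state of path 2, 33%, and that at the transition state of path 1, 32%, are about the same. And how even is the bond making on each path? The synchronicity at the transition state of path 2, 0.99, is larger than that at the transition state of path 1, 0.83. Where do the transition states stand on the way from the reactants to the ring? The transition state is early in both paths.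

Now look past the saddle point to the two ring products, `CC1=CN(C)N(C)N1c1ccccc1F` and `CC1=CN(c2ccccc2F)N(C)N1C`. The reaction energy in electronic energy between the separate, relaxed molecules of the two sides at ωB97M-V/def2-TZVP//B3LYP-D3(BJ)/def2-SVP in the gas phase on path 2, -57.2 kcal/mol, is lower than that on path 1, -55.7 kcal/mol.

A last look goes to the barriers from the method behind the geometries. The barrier in electronic energy above the separated molecules at B3LYP-D3(BJ)/def2-SVP in the gas phase on path 2, 13.1 kcal/mol, and that on path 1, 12.6 kcal/mol, are about the same.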